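In `CC[S@@:9]([CH2:5][CH3:2])=[N:4]C(=O)c1cccc(Cl)c1>>[CH2:2]=[CH2:5].CC[S:9][NH:4]C(=O)c1cccc(Cl)c1`, the bond H2-N4 has to be made, while the bonds H2-C2 and C5-S9 have to be broken. The step drawn here, read from left to right, is a syn elimination of a sulfilimine over five centres, the nitrogen taking the beta hydrogen, giving an alkene and a sulfenamide. The reactant, `CC[S:9]([CH2:5][CH3:2])=[N:4]C(=O)c1cccc(Cl)c1`, is a sulfilimine: its sulfur, S9, carries two ethyl groups and is drawn with a double bond to N4. One of those ethyl groups takes part in the bond changes. Its methylene carbon, C5, is the atom bonded to S9, and its methyl carbon, C2, holds H2 beside two further hydrogens. Beyond S9, N4 has one further partner, a carbonyl carbon, and that carbonyl group is joined to a benzene ring with a chlorine atom meta to it. H2 passes from C2 to N4, which gives N4 its N-H bond in the sulfenamide, `CC[S:9][NH:4]C(=O)c1cccc(Cl)c1`. In that product, sulfur and nitrogen are drawn with a single bond between them, and S9 has one ethyl group as its only carbon partner. C2-C5 rises to a double bond, and the two carbons stand apart as ethene, `[CH2:2]=[CH2:5]`, with hydrogens alone on C2 and C5. Every species on both sides is drawn without a formal charge. Every barrier is taken from the reactant at its lowest located minimum; the barriers told here are electronic energies, all at B3LYP-D3(BJ)/def2-SVP; a solvent model enters by single points alone, on the geometries optimised in the gas phase. From the gas phase to a conductor-like polarizable continuum model of toluene this step's barrier goes from 25.6 kcal/mol to 27.5 kcal/mol, and the shift is +1.9 kcal/mol. Among the steps counted for the class, 75 in all, the barrier shifts by a median of +1.7 kcal/mol, in eight of ten steps by +0.7 kcal/mol to +2.5 kcal/mol; this step, itself counted, lies within that span. Should a further step of the class come up, the barrier in the conductor-like model of toluene is estimated as the one in the gas phase plus 1.7 kcal/mol, plus or minus 1.0 kcal/mol, the farthest that the span runs from its median; the margin is as wide as the shift scatters in the class and says nothing of a model's accuracy; at 1.0 kcal/mol the margin is over half of the median's 1.7 kcal/mol: the rule says which way the barrier shifts rather than how far. Taking this step as the case, 25.6 kcal/mol plus 1.7 kcal/mol is 27.3 kcal/mol; computed in the conductor-like model of toluene, the barrier is 27.5 kcal/mol, a distance of 0.2 kcal/mol, inside the margin; without the 1.7 kcal/mol of the rule the gap is 1.9 kcal/mol. B3LYP-D3(BJ)/def2-SVP puts this step's gas-phase barrier too low: on the same geometries ωB97M-V/def2-TZVP gives 36.9 kcal/mol.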